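How can one saddle point have several barriers, and which of them is the barrier of this step?

Let us start with the groups as drawn: `COC(=O)[CH:1]=[N+:3]=[N-:9].c1ccc(N=[C:6]=[S:7])cc1>>COC(=O)[C@@H:1]1[N:3]=[N:9][S:7]/[C:6]1=N/c1ccccc1`. On the left, C1 carries the ester group and one hydrogen, and it is joined to N3, which leads on to the end nitrogen N9. In the partner, C6 stands between S7 and a nitrogen that bears a phenyl ring. On the right, C1-C6 forms, N9-S7 forms, and a ring of five atoms closes through C1, N3, N9, S7 and C6. C1-N3 drops to a single bond, and C6-S7 drops to a single bond.

The step drawn here, read from left to right, is a 1,3-dipolar cycloaddition of a diazo compound to an isothiocyanate.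

At the transition state the reacting atoms form a ring of five atoms, and the carbonyl group on C1 is s-trans. So the questions are these: how high does this saddle point stand, what happens to that height when we change the kind of energy, and what happens when we change the level?

We need a convention to begin with: the level here is ωB97M-V/def2-TZVP//B3LYP-D3(BJ)/def2-SVP in the gas phase and the kind of energy electronic energy, save where another is named; a barrier is measured from the separated molecules. On that footing, the step has a 24.5 kcal/mol barrier in electronic energy above the separated molecules at ωB97M-V/def2-TZVP//B3LYP-D3(BJ)/def2-SVP in the gas phase.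

Now keep the saddle point and change the kind of energy, one term at a time. The zero-point term brings us to a 25.0 kcal/mol barrier in electronic energy with zero-point energy above the separated molecules at ωB97M-V/def2-TZVP//B3LYP-D3(BJ)/def2-SVP in the gas phase. Next comes a 24.7 kcal/mol barrier in enthalpy above the separated molecules at ωB97M-V/def2-TZVP//B3LYP-D3(BJ)/def2-SVP in the gas phase. The free energy gives a 38.0 kcal/mol barrier in free energy (harmonic, 1 atm) above the separated molecules at ωB97M-V/def2-TZVP//B3LYP-D3(BJ)/def2-SVP in the gas phase. For comparison, going from electronic energy to free energy (harmonic, 1 atm) at B3LYP-D3(BJ)/def2-SVP in the gas phase raises the barrier, counted from the separated molecules, by 13.5 kcal/mol. A second treatment of the low modes gives a 39.1 kcal/mol barrier in free energy (low modes after Grimme, 1 atm) above the separated molecules at ωB97M-V/def2-TZVP//B3LYP-D3(BJ)/def2-SVP in the gas phase.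

One choice remains. A standard state is the reference concentration at which every species is taken when a free energy is quoted, and for dissolved species that reference is a molar concentration, where a gas calculation starts from a pressure. On the molar reference, the harmonic treatment gives a 36.1 kcal/mol barrier in free energy (harmonic, 1 M) above the separated molecules at ωB97M-V/def2-TZVP//B3LYP-D3(BJ)/def2-SVP in the gas phase. The Grimme treatment on that reference gives a 37.2 kcal/mol barrier in free energy (low modes after Grimme, 1 M) above the separated molecules at ωB97M-V/def2-TZVP//B3LYP-D3(BJ)/def2-SVP in the gas phase.

Now return to electronic energy, hold the geometries fixed and exchange the level. With the saddle point and the minima on both sides kept as optimised at B3LYP-D3(BJ)/def2-SVP, the barrier in electronic energy above the separated molecules in the gas phase comes to 21.7 kcal/mol at B3LYP-D3(BJ)/def2-SVP, 29.0 kcal/mol at B3LYP/6-31G(d), 23.0 kcal/mol at PBE0-D3(BJ)/def2-TZVP, 27.9 kcal/mol at ωB97X-D/def2-TZVP and 24.5 kcal/mol at ωB97M-V/def2-TZVP. Let us take the comparison one level at a time. Set against B3LYP-D3(BJ)/def2-SVP, B3LYP/6-31G(d)//B3LYP-D3(BJ)/def2-SVP raises the barrier, counted from the separated molecules, by 7.3 kcal/mol, both in electronic energy in the gas phase. Next, set against B3LYP-D3(BJ)/def2-SVP, PBE0-D3(BJ)/def2-TZVP//B3LYP-D3(BJ)/def2-SVP raises the barrier, counted from the separated molecules, by 1.3 kcal/mol, both in electronic energy in the gas phase. Finally, set against B3LYP-D3(BJ)/def2-SVP, ωB97X-D/def2-TZVP//B3LYP-D3(BJ)/def2-SVP raises the barrier, counted from the separated molecules, by 6.2 kcal/mol, both in electronic energy in the gas phase.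

That leaves the question of where the step leads. The step shows a 10.2 kcal/mol reaction energy in electronic energy between the minima at the two ends of the path at B3LYP-D3(BJ)/def2-SVP in the gas phase. The path has a -0.4 kcal/mol reaction energy in electronic energy between the minima at the two ends of the path at ωB97M-V/def2-TZVP//B3LYP-D3(BJ)/def2-SVP in the gas phase.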